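`N[c:6]1[cH:14][cH:3][cH:10][nH:13]1>>N[C+:6]1[CH2:14][C-:3]=[CH:10][NH:13]1` is the first reaction of this discussion and `N[c:4]1[cH:1]o[c:11](O)[c:7]1N>>N[C:4]1=[C:7](N)[C:11]2(O)O[CH:1]21` is the second. They share no molecule and no atom label. Each drawing is read in turn.

The first reaction starts from `N[c:6]1[cH:14][cH:3][cH:10][nH:13]1`. The molecule is a five-membered ring of four carbons and one nitrogen. The ring nitrogen N13 carries a hydrogen, and its two neighbours in the ring are C6 and C10. C6 bears an amino group outside the ring, while C14, C3 and C10 each carry one hydrogen. The hydrogen on C3 is the one named H3. Going round, the ring runs N13, C6, C14, C3, C10 and back to N13; C14 and C3 are direct neighbours.

What changes is the place of H3. C3-H3 breaks and C14-H3 forms: the hydrogen moves from one ring carbon to the adjacent one, and the ring itself remains closed. In the same step C6-C14 drops to a single bond. The product, `N[C+:6]1[CH2:14][C-:3]=[CH:10][NH:13]1`, is drawn with two formal charges that the starting molecule lacks. The positive one is on C6, which still bears the amino group. The negative one is on C3, which is left with no hydrogen. C14 now carries two hydrogens and is a methylene carbon between the two charged centres. No atom leaves and none enters, and the product is an isomer of what went in. The drawing says nothing about energy. How high is the barrier of this hydrogen shift, and how does it read in each kind of energy?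

All barriers here stand at ωB97M-V/def2-TZVP on geometries from B3LYP-D3(BJ)/def2-SVP in the gas phase; each barrier is counted from the minimum at the reactant end of the path. Zero-point and thermal terms come from the frequencies at B3LYP-D3(BJ)/def2-SVP, at 298.15 K. The barrier of the first reaction, kind by kind, in kcal/mol: 81.8 (electronic energy), 78.3 (with zero-point energy), 78.1 (enthalpy), 78.6 (free energy, harmonic, 1 atm), 78.5 (free energy, low modes after Grimme, 1 M).

The second reaction starts from `N[c:4]1[cH:1]o[c:11](O)[c:7]1N`. This too is a five-membered ring, here of four carbons and one oxygen. The oxygen carries no label and lies between C1 and C11. C1 bears a hydrogen, C11 a hydroxy group, and C4 and C7 one amino group each. All four ring carbons are labelled, and none of the hydrogens is.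

The one bond that forms is C11-C1, between the two carbons that flank the ring oxygen. No bond breaks. Three ring bonds change their order as drawn: C11-C7 drops to a single bond, C7-C4 rises to a double bond, and C4-C1 drops to a single bond. The product, `N[C:4]1=[C:7](N)[C:11]2(O)O[CH:1]21`, is bicyclic. A three-membered ring that holds the oxygen and a four-membered ring of carbons share the new bond. The four-membered ring holds one double bond with an amino group at each end, and the hydroxy group stands on a carbon common to the two rings. No formal charge is drawn on either side. What does the closing of this bond cost in the same five kinds of energy?

The second reaction's barrier in kcal/mol: electronic energy 77.1; with zero-point energy 75.2; enthalpy 74.9; free energy (harmonic, 1 atm) 75.4; free energy (low modes after Grimme, 1 M) 75.5.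

Read off the drawings, the two cases are alike in several respects. Each begins with a five-membered ring that holds one heteroatom and bears at least one amino group, and each ends as an isomer of its starting molecule. They are unlike in others. The heteroatom is nitrogen in one and oxygen in the other. One ring bears a single amino group, and the other bears two amino groups and a hydroxy group. One product is a single ring drawn with two formal charges, and the other is a neutral pair of fused rings. One change moves a hydrogen between neighbouring carbons, and the other joins two carbons across a ring. On the points that this comparison looks at, in the first reaction a hydrogen is among the atoms whose bonds form or break, in the second reaction none is; both start from one molecule and end as one. That is one distinction among the several just read from the structures.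

What does zero-point energy do to each barrier? In the calculation, zero-point energy shifts the first reaction's barrier by -3.5 kcal/mol and the second reaction's by -1.9 kcal/mol; 1.6 kcal/mol lies between the two steps, and the lower one is the first reaction's. And the step from enthalpy to free energy? Here from enthalpy to free energy (harmonic, 1 atm) the first reaction's barrier shifts by +0.5 kcal/mol and the second's by +0.5 kcal/mol: the two steps are about the same. How do the two zero-point steps stand among other computed reactions of their own kind? Against that background, the first reaction's zero-point step, -3.5 kcal/mol, lies between the first and the last tenth of the 2,900 computed reactions from one molecule with a hydrogen among the atoms whose bonds form or break: median -3.7 kcal/mol, first and last tenth -5.5 kcal/mol and -2.6 kcal/mol. Likewise, the second reaction's zero-point step, -1.9 kcal/mol, lies between the first and the last tenth of the 4,051 computed reactions from one molecule with no hydrogen among the atoms whose bonds form or break: median -1.8 kcal/mol, first and last tenth -3.3 kcal/mol and -0.8 kcal/mol. The fifth kind of energy brings with it a change of standard state.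

Moving the standard state from 1 atm to 1 M leaves both free-energy barriers as they are: in each reaction one species goes in and one saddle point comes out.

Where do the two barriers stand relative to each other at the two ends of the sequence? Set side by side, in electronic energy the first reaction's barrier is the higher by 4.7 kcal/mol, in free energy (low modes after Grimme, 1 M) by 3.0 kcal/mol: the gap has shrunk by 1.7 kcal/mol. Finally, as in 81 of 100 pairs of this kind, the reaction with a hydrogen among the atoms whose bonds form or break has the lower zero-point step.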